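`CN(C[C:7](N)=[CH2:3])[CH:6]([OH:1])[O:4]C`

Let us start with the ring of six reacting atoms that the saddle point closes, and trace it on the board: H1, O1, C6, O4, C7, C3, and back to H1. The molecule we begin from is `CN(C[C:7](N)=[CH2:3])[CH:6]([OH:1])[O:4]C`. C6 carries the hydroxyl group, O1 with H1, and also the methoxy oxygen O4. Across the nitrogen and one methylene group we find C7, which bears an amino group and is double-bonded to the terminal methylene C3.

Now we read the product, `CN(C[C:7](N)([O:4]C)[CH3:3])[CH:6]=[O:1]`, and mark what has to change. Two bonds form and two break. O1-H1 breaks and C3-H1 forms, so the terminal methylene becomes a methyl group. C6-O4 breaks and C7-O4 forms, so the methoxy group ends up on the carbon that holds the amino group. C6-O1 rises to a double bond, which leaves a formyl group on nitrogen, and C7-C3 drops to a single bond. The whole reaction is `CN(C[C:7](N)=[CH2:3])[CH:6]([OH:1])[O:4]C>>CN(C[C:7](N)([O:4]C)[CH3:3])[CH:6]=[O:1]`.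

What do we want to know? How high does the saddle point stand above the reactant minimum, and what does the step give back at the product end? And how far does each answer depend on the level we ask?

We need a convention at this point: what follows is electronic energy at B3LYP-D3(BJ)/def2-SVP in the gas phase wherever nothing else is named, with each barrier counted from the minimum at the reactant end of the path. The geometry's own level comes out with a barrier in electronic energy above the minimum at the reactant end of the path at B3LYP-D3(BJ)/def2-SVP in the gas phase that comes to 37.5 kcal/mol. For the other end of the path we write beside it a reaction energy of -18.0 kcal/mol in electronic energy between the minima at the two ends of the path at B3LYP-D3(BJ)/def2-SVP in the gas phase.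

Next we take the neighbouring name in our list of levels, on those optimised structures. There we obtain a barrier in electronic energy above the minimum at the reactant end of the path at B3LYP/def2-SVP//B3LYP-D3(BJ)/def2-SVP in the gas phase that comes to 38.8 kcal/mol. As for the shift, in electronic energy in the gas phase, the change from B3LYP-D3(BJ)/def2-SVP to B3LYP/def2-SVP//B3LYP-D3(BJ)/def2-SVP raises the barrier, counted from the minimum at the reactant end of the path, by 1.3 kcal/mol. The product end is found with a reaction energy of -18.2 kcal/mol in electronic energy between the minima at the two ends of the path at B3LYP/def2-SVP//B3LYP-D3(BJ)/def2-SVP in the gas phase.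

Then we turn to the remaining level. The single points yield a barrier in electronic energy above the minimum at the reactant end of the path at M06-2X/def2-TZVP//B3LYP-D3(BJ)/def2-SVP in the gas phase that comes to 43.5 kcal/mol. Between the two minima we note a reaction energy of -17.2 kcal/mol in electronic energy between the minima at the two ends of the path at M06-2X/def2-TZVP//B3LYP-D3(BJ)/def2-SVP in the gas phase. Against the level of the geometry, in electronic energy in the gas phase, the change from B3LYP-D3(BJ)/def2-SVP to M06-2X/def2-TZVP//B3LYP-D3(BJ)/def2-SVP raises the barrier, counted from the minimum at the reactant end of the path, by 6.0 kcal/mol.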